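The bonds to be made and broken, named by atom label, come out of this drawing: `COC(=O)[c:6]1c(=O)o[cH:4][cH:8][cH:9]1.Br[CH:7]=[CH2:2]>>COC(=O)[C@@:6]12C(=O)O[C@@H:4]([CH:8]=[CH:9]1)[CH2:2][C@H:7]2Br`. As drawn, from left to right, this step is a Diels-Alder reaction of a 2-pyrone with an alkene. On the left stands the pyrone `COC(=O)[c:6]1[cH:9][cH:8][cH:4]oc1=O`, a six-membered ring of five carbons and one oxygen, with a carbonyl group in the ring and a methyl ester on the neighbouring ring carbon. Beside it stands vinyl bromide `[CH2:2]=[CH:7]Br`. On the right stands one bicyclic lactone, `COC(=O)[C@@:6]12[CH:9]=[CH:8][C@@H:4]([CH2:2][C@H:7]1Br)OC2=O`. Two new bonds appear: C6-C7 forms and C4-C2 forms. No atom leaves, and no bond breaks outright. C6-C9 drops to a single bond, C8-C4 drops to a single bond, and C7-C2 drops to a single bond, while C9-C8 rises to a double bond. In the pyrone, C6 carries the ester group and the ring carbonyl carbon, and C4 carries the ring oxygen and one hydrogen. In the alkene, C7 carries the bromine and one hydrogen, and C2 is the methylene end. In the product, C6 and C4 are the bridgehead atoms, joined by three bridges: the lactone unit, C9-C8 and C7-C2. The product is drawn with a defined configuration at C6, C4 and C7. Reaction energies are differences between the separate, relaxed molecules of the two sides; all energies are electronic energies in the gas phase; the geometries come from B3LYP-D3(BJ)/def2-SVP and stay the same at both levels. The reaction energy of this step is -28.8 kcal/mol at M06-2X/def2-TZVP, -32.9 kcal/mol at ωB97M-V/def2-TZVP, a shift of -4.1 kcal/mol. For this class (317 counted steps), the median shift is -4.1 kcal/mol and eight of ten fall between -4.7 kcal/mol and -3.5 kcal/mol; this step, one of those counted, lies inside that span. With a further step of this class in hand, take 4.1 kcal/mol off its reaction energy at M06-2X/def2-TZVP to estimate the one at ωB97M-V/def2-TZVP, give or take 0.6 kcal/mol, that span's farthest reach from its median; it is the shift's spread that the margin measures: how near either level comes to the true value is another matter. On this step -28.8 kcal/mol less 4.1 kcal/mol gives -32.9 kcal/mol, which is the value computed at ωB97M-V/def2-TZVP to the tenth.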